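The bonds to make and break are read from the reaction as drawn, `C[BH-:8](C)[O+:9]=[C:1](C)CC1OCCO1>>C[B:8](C)[O:9][C@H:1](C)CC1OCCO1`: H8-C1 forms and B8-H8 breaks. As drawn, from left to right, this step is a hydride shift from boron to carbon in the Lewis adduct of a borane and a carbonyl compound. In the reactant, B8 carries two methyl groups and H8, and it bears the formal negative charge; its fourth bond goes to O9, which bears the formal positive charge. O9 is doubly bonded to C1, the carbonyl carbon of the adduct. Besides O9, C1 carries a methyl group and a methylene group. That methylene group is attached to the ring carbon lying between the two oxygens of a five-membered ring, whose other members are two methylene carbons. In the product, C1-O9 drops to a single bond and neither B8 nor O9 bears a formal charge. B8 has three bonds, to its two methyl groups and to O9, and O9 links B8 to C1. C1 holds four different substituents, namely the former H8, O9, the methyl group and the methylene group, and it is drawn as a stereocentre with one defined configuration. A solvent model enters by single points alone, on the geometries optimised in the gas phase; the barriers told here are electronic energies, all at B3LYP-D3(BJ)/def2-SVP; every barrier is taken from the reactant at its lowest located minimum. This step has a barrier of 15.2 kcal/mol in a conductor-like polarizable continuum model of acetonitrile and one of 15.9 kcal/mol in the SMD (solvation model based on density) continuum model of acetonitrile: a change of +0.7 kcal/mol. With 257 steps of this class counted, eight of ten shifts lie from +0.3 kcal/mol to +0.8 kcal/mol, around a median of +0.6 kcal/mol; this step, itself counted, lies within that span. For a further step that belongs to this class, the barrier in the SMD model of acetonitrile is estimated as the one in the conductor-like model of acetonitrile plus 0.6 kcal/mol, plus or minus 0.3 kcal/mol, the farthest that the span runs from its median; what the margin covers is the shift's spread among the counted steps, not a model's error. Worked through for this step, 15.2 kcal/mol plus 0.6 kcal/mol equals 15.8 kcal/mol, and the calculation in the SMD model of acetonitrile has 15.9 kcal/mol, a distance of 0.1 kcal/mol, inside the margin; without the 0.6 kcal/mol of the rule the gap is 0.7 kcal/mol.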